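Start with the drawing: `COC(OC)[CH2:1][C:9](C)(C)[S@:10](C)=[O:5]`. C9 has no hydrogen of its own. It bears two methyl groups, the sulfur S10 and the methylene carbon C1. S10 carries a methyl group and the oxygen O5. C1 has two hydrogens and is bonded to the acetal carbon, the one with two methoxy groups on it. So O5 has two kinds of hydrogen within the skeleton to collect: those on C1 and those on the methyl groups of C9.

That is the fork. First, the methylene hydrogen path, as drawn: `COC(OC)[CH2:1][C:9](C)(C)[S@:10](C)=[O:5]>>COC(OC)[CH:1]=[C:9](C)C.C[S:10][OH:5]`. Here H1-O5 forms, H1-C1 breaks, C9-S10 breaks, C1-C9 rises to a double bond, and S10-O5 drops to a single bond. Its alkene is `COC(C=C(C)C)OC`, with three carbon substituents on the double bond.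

Second, the methyl hydrogen path: `COC(C[C:9](C)([CH3:4])[S@@:10](C)=[O:5])OC>>COC(C[C:9](C)=[CH2:4])OC.C[S:10][OH:5]`. The sulfoxides drawn for the two paths are mirror images, but either enantiomer can take either path. The methyl carbon is labelled C4, and the hydrogen that leaves it is called H4. Now H4-O5 forms, H4-C4 breaks, C9-S10 breaks again, C4-C9 rises to a double bond, and S10-O5 drops to a single bond. Its alkene is `C=C(C)CC(OC)OC`, with a terminal methylene end. The sulfur fragment on both sides is `CSO`. Same kinds of bonds on both paths, then; the difference lies in which hydrogen moves and which alkene comes out.

The forecaster reasoned that the double bond would be largely developed at the transition state. It expected that the more substituted alkene would lower the barrier somewhat. It also reasoned that the two acetal oxygens would make the hydrogens on C1 slightly more acidic. Against this, the acetal substituent would have to sit roughly eclipsed with a methyl group on C9, at some cost. The forecaster thought that the three methyl hydrogens would reach O5 easily. The forecaster judged that the two gains would outweigh the penalty, and that the methylene hydrogen path would have the lower barrier.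

The setting, unless another is named: electronic energy, ωB97M-V/def2-TZVP//B3LYP-D3(BJ)/def2-SVP, the gas phase, with a barrier measured from the reactant at its lowest located minimum.

Barrier heights: the blind forecast that the methylene hydrogen path would have the lower barrier does not hold: the barrier in electronic energy above the reactant at its lowest located minimum at ωB97M-V/def2-TZVP//B3LYP-D3(BJ)/def2-SVP in the gas phase on the methylene hydrogen path, 33.0 kcal/mol, and that on the methyl hydrogen path, 33.3 kcal/mol, are about the same.

Now into the saddle points, methylene side first. The optimised structure has lengths of 1.27 Å for H1-O5 and 1.34 Å for H1-C1 and 2.50 Å for C9-S10 at the transition state of the methylene hydrogen path. By bond order is meant the Wiberg bond order in the IAO basis, at B3LYP-D3(BJ)/def2-SVP. For the hydrogen in transit, H1-O5 has covered 49% of the way to its product bond order at the transition state of the methylene hydrogen path, and H1-C1 has covered 51% of the way to its product bond order. Put as a plain statement, at the transition state of the methylene hydrogen path, H1-C1 and H1-O5 are about equally far along.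

Over to the methyl side, where the saddle point has lengths of 1.31 Å for H4-O5 and 1.31 Å for H4-C4 and 2.52 Å for C9-S10 at the transition state of the methyl hydrogen path. Its hydrogen gives the same kind of reading: H4-O5 has covered 47% of the way to its product bond order, and H4-C4 has covered 49% of the way to its product bond order. Again, H4-C4 and H4-O5 are about equally far along at the transition state of the methyl hydrogen path.

Back to the two barriers, both counted from the reactant. The barrier in electronic energy above the reactant at its lowest located minimum at ωB97M-V/def2-TZVP//B3LYP-D3(BJ)/def2-SVP in the gas phase of the methyl hydrogen path and that of the methylene hydrogen path lie 0.3 kcal/mol apart, which counts as about the same. For my notes, the verdict on the pair: the methylene hydrogen path and the methyl hydrogen path lie too close to name a winner.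

Now the two saddle points side by side. On position along the path, the transition state is central in both paths. For the bond to sulfur, the two paths are about the same in the C9-S10 distance and the share of its change in bond order that C9-S10 has made, all at the transition state.

Then the far end of each path, with the alkene and the sulfur fragment apart: the reaction energy in electronic energy between the separate, relaxed molecules of the two sides at ωB97M-V/def2-TZVP//B3LYP-D3(BJ)/def2-SVP in the gas phase on the methylene hydrogen path, 16.8 kcal/mol, and that on the methyl hydrogen path, 17.3 kcal/mol, are about the same.

The geometries come with barriers of their own: the barrier in electronic energy above the reactant at its lowest located minimum at B3LYP-D3(BJ)/def2-SVP in the gas phase on the methyl hydrogen path, 22.9 kcal/mol, is higher than that on the methylene hydrogen path, 21.3 kcal/mol.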